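In the step `c1ccc([N-:9][N+:3]#[CH:2])cc1.CC(=O)N[CH:7]=[CH2:6]>>CC(=O)N[C@@H:7]1[CH:2]=[N:3][N:9](c2ccccc2)[CH2:6]1`, a phenyl ring sits on N9 and a single hydrogen on C2, the two ends of the chain of C2, N3 and N9, while the acetamido nitrogen sits on C7 and two hydrogens on C6, the two ends of the alkene. The drawn product holds a five-membered ring. C2-C7 and N9-C6 are the two new bonds, C2-N3 drops from a triple to a double bond, and C7-C6 drops to a single bond. As drawn, from left to right, this step is a 1,3-dipolar cycloaddition of a nitrile imine to an alkene.

The forecaster reasoned that C6 was the nucleophilic end of the alkene and C2 the electrophilic end of the dipole. Joining C2 to C7 should therefore give weaker orbital overlap and a somewhat greater barrier. The forecaster expected the small distortion cost of so reactive a dipole to offset that penalty. Exchanging pi bonds for two new sigma bonds should make the reaction energy strongly negative. The forecaster reasoned that the new ring would also keep a carbon-nitrogen double bond and the conjugation of N9 with the phenyl ring.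

Turning to energies, unless something else is named, an energy here is an electronic energy at ωB97M-V/def2-TZVP on geometries from B3LYP-D3(BJ)/def2-SVP in the gas phase and a barrier is counted from the separated molecules. The calculation gives a barrier of 7.8 kcal/mol in electronic energy above the separated molecules at ωB97M-V/def2-TZVP//B3LYP-D3(BJ)/def2-SVP in the gas phase. On the height of this saddle point, the blind forecast of 12.0 kcal/mol for the barrier in electronic energy above the separated molecules at ωB97M-V/def2-TZVP//B3LYP-D3(BJ)/def2-SVP in the gas phase turned out 4.2 kcal/mol too high.

With zero-point energy, the saddle point carries a barrier of 8.7 kcal/mol in electronic energy with zero-point energy above the separated molecules at ωB97M-V/def2-TZVP//B3LYP-D3(BJ)/def2-SVP in the gas phase. Passing to enthalpy yields a barrier of 8.3 kcal/mol in enthalpy above the separated molecules at ωB97M-V/def2-TZVP//B3LYP-D3(BJ)/def2-SVP in the gas phase. The free energy of activation is the free-energy difference between the transition state and the starting molecules at a given temperature and standard state, the quantity that enters the rate constant. For this step the computed value is a barrier of 21.0 kcal/mol in free energy (harmonic, 1 atm) above the separated molecules at ωB97M-V/def2-TZVP//B3LYP-D3(BJ)/def2-SVP in the gas phase. The barrier, counted from the separated molecules, rises by 13.2 kcal/mol when free energy (harmonic, 1 atm) takes the place of electronic energy at B3LYP-D3(BJ)/def2-SVP in the gas phase. Treating the low modes after Grimme yields a barrier of 22.3 kcal/mol in free energy (low modes after Grimme, 1 atm) above the separated molecules at ωB97M-V/def2-TZVP//B3LYP-D3(BJ)/def2-SVP in the gas phase. A change of standard state brings a barrier of 19.1 kcal/mol in free energy (harmonic, 1 M) above the separated molecules at ωB97M-V/def2-TZVP//B3LYP-D3(BJ)/def2-SVP in the gas phase. Both changes at once produce a barrier of 20.4 kcal/mol in free energy (low modes after Grimme, 1 M) above the separated molecules at ωB97M-V/def2-TZVP//B3LYP-D3(BJ)/def2-SVP in the gas phase.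

A second count of the same saddle point comes to a barrier of 14.1 kcal/mol in electronic energy above the complex of the two partners at ωB97M-V/def2-TZVP//B3LYP-D3(BJ)/def2-SVP in the gas phase. In free energy, the same zero brings a barrier of 16.5 kcal/mol in free energy (harmonic, 1 M) above the complex of the two partners at ωB97M-V/def2-TZVP//B3LYP-D3(BJ)/def2-SVP in the gas phase. The gap between the two zeros has a figure of its own at the level of the geometries. Counted from the complex of the two partners the barrier in electronic energy at B3LYP-D3(BJ)/def2-SVP in the gas phase is 7.8 kcal/mol higher than counted from the separated molecules. The depth of the complex is no sharp number here: in a double-zeta basis close partners borrow each other's basis functions, and that lowers both the complex and the transition state by a few kcal/mol against the separated molecules.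

The path ends at the product ring. The path has a reaction energy of -58.3 kcal/mol in electronic energy between the minima at the two ends of the path at ωB97M-V/def2-TZVP//B3LYP-D3(BJ)/def2-SVP in the gas phase. The geometry level yields a reaction energy of -51.9 kcal/mol in electronic energy between the minima at the two ends of the path at B3LYP-D3(BJ)/def2-SVP in the gas phase. The step shows a reaction energy of -64.6 kcal/mol in electronic energy between the separate, relaxed molecules of the two sides at ωB97M-V/def2-TZVP//B3LYP-D3(BJ)/def2-SVP in the gas phase. The blind forecast of -52.0 kcal/mol for the reaction energy in electronic energy between the separate, relaxed molecules of the two sides at ωB97M-V/def2-TZVP//B3LYP-D3(BJ)/def2-SVP in the gas phase turned out 12.6 kcal/mol too high.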